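How high is the barrier when the cyclopentadiene adds to this substrate, and how long are the two new bonds at the transition state?

Let us begin with the drawn structures, because everything you need to reason from is in them: `O=C(C(N1CCN(CC1)c1c(cc(cc1)N1C[C@H](CNC(C)=O)OC1=O)F)=O)/[CH:5]=[CH:7]/c1cccs1.[CH:3]1C[CH:8]=[CH:6][CH:4]=1>>c1cc(cc(F)c1N1CCN(CC1)C(=O)C(=O)[C@H:5]1[C@H:3]2C[C@@H:8]([C@@H:7]1c1sccc1)[CH:6]=[CH:4]2)N1C(=O)O[C@H](C1)CNC(C)=O`

Look at the left side. In the substrate, C5 and C7 are joined by a double bond. C5 carries a ketone carbonyl, and that carbonyl carbon is bonded to an amide carbonyl. C7 carries a thiophene ring. In the cyclopentadiene, C8-C6 and C4-C3 are double bonds, and C6-C4 is a single bond between them. Now look at the right side. In the product, the new bonds C7-C8 and C5-C3 have formed. C5-C7, C8-C6 and C4-C3 each drop to a single bond, and C6-C4 becomes double.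

The drawing shows a Diels-Alder reaction.

Before any numbers, consider what a forecast from the drawing looked like. The forecaster saw the drawings, the changing bonds, the method and the questions, but no number. The forecaster reasoned that the two carbonyl groups would draw electrons from the alkene. It reasoned that this pull would make C7 the electrophilic end, so the diene should attack C7 first. The forecaster argued that the thiophene ring would donate electrons and lose its conjugation. That loss should temper the difference between the two new bonds only slightly, so C7-C8 would be the shorter bond and C5-C3 clearly the longer one. The forecaster judged cyclopentadiene to be a very reactive diene. It reasoned that substitution on C7 and the lost conjugation should add to the barrier of a simple vinyl ketone, and that the second carbonyl and attraction between the partners should take some of that back.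

Now we can turn to the calculation.

Behind both energies and geometries stands a neural network potential, OrbMol v2. The potential was trained to match ωB97M-V with def2-TZVPD. Energies and geometries both carry a correction from a small network trained on like steps at the potential's target DFT level.

Counting starts at the separated molecules, with gas-phase electronic energy.

How high is the step? The calculation arrives at a barrier of 11.0 kcal/mol. The blind guess of 13.0 kcal/mol for the barrier came out 2.0 kcal/mol too high. The barrier belongs to one initial conformer.

Across the whole step, the two sides differ by an energy of reaction of -25.8 kcal/mol between the separated, relaxed molecules of both sides. On the right side of the drawing, the optimised structure has a C7-C8 separation of 1.57 Å at the path's product end and C5-C3 measuring 1.58 Å in the path's last minimum.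

Next, look at the saddle point itself, bond by bond. Wiberg bond orders and charges come from GFN2-xTB. The two new bonds appear there as C7-C8 with a bond order of 0.35 in the transition state and C5-C3 with a bond order of 0.24. The alkene of the substrate has C5-C7 with a bond order of 1.38. The ring of the cyclopentadiene has C8-C6 with a bond order of 1.43, C6-C4 with a bond order of 1.40 and C4-C3 with a bond order of 1.49.

That leaves the lengths you asked about. The same saddle point has C7-C8 of length 2.12 Å in the transition structure. The forecast of 2.10 Å for C7-C8 ended up 0.02 Å too short. Its partner bond appears in the calculation as C5-C3 measuring 2.31 Å in the transition structure. The guess of 2.45 Å for C5-C3 turned out 0.14 Å too long. The carbonyl group on the alkene lies away from the diene (exo), and the other approach is not told here.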